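Start with the ring of five reacting atoms at the saddle point, and look for it in the reaction as drawn: `C[Si](C)(C)[C:8](C)=[N+:1]=[N-:3].Br[C:7]#[CH:2]>>C[Si](C)(C)[C@:8]1(C)[N:1]=[N:3][C:7](Br)=[CH:2]1`. The step drawn here, read from left to right, is a 1,3-dipolar cycloaddition of a diazo compound to an alkyne. Go round that ring at the saddle point and you pass C8, C2, C7, N3 and N1, then return to C8.

What does each molecule bring to it? The diazo compound brings three atoms, C8, N1 and N3, in a chain. C8 is the carbon end of that chain, and besides its double bond to N1 it carries a trimethylsilyl group, joined through silicon, and a methyl group. N1 is the middle atom, with a formal plus charge and a double bond to each neighbour. N3 is the terminal atom, with a formal minus charge and nothing else attached. The alkyne brings the other two atoms, C7 and C2, linked by a triple bond. C7 carries a bromine atom, and C2 carries a hydrogen atom.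

Which bonds change? Two new bonds join the molecules. C8-C2 forms, linking the carbon that bears the silyl group to the alkyne carbon that bears hydrogen. N3-C7 forms, linking the terminal nitrogen to the alkyne carbon that bears bromine. Within the starting molecules, C8-N1 drops to a single bond and C2-C7 drops to a double bond. No bond breaks as drawn.

What is new in the product? A five-membered ring is new, and it holds both nitrogens and all three carbons named above. C8 is now a ring carbon with four single bonds, still bearing the trimethylsilyl and methyl groups, and the formal charges on N1 and N3 are gone.

B3LYP-D3(BJ)/def2-SVP for energies, geometries and harmonic frequencies alike, ideal gases at 298.15 K and 1 atm each; in this class two molecules meet at the saddle point, and barriers count from the separated molecules. Added here are the changes in zero-point energy and thermal enthalpy and the entropy term, which is minus the temperature times the change in entropy. A correction of +13.0 kcal/mol leads from 9.9 kcal/mol in electronic energy to 22.9 kcal/mol in free energy. By itself the entropy term is +12.9 kcal/mol: two molecules that moved freely are one unit at the saddle point, and that motion is now vibration. In the 227 reactions counted for this class the median correction is +12.8 kcal/mol, four in five from +11.6 kcal/mol to +14.4 kcal/mol; here it lies inside that range. Adding 12.8 kcal/mol to the electronic barrier of each of these reactions gave the one in free energy to within 1.6 kcal/mol in at least four cases in five: the margin to keep. 9.9 kcal/mol plus 12.8 kcal/mol makes 22.7 kcal/mol; computed: 22.9 kcal/mol; the gap, 0.2 kcal/mol, lies inside the margin.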